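Which groups sit on the reacting atoms? The reaction as drawn is `C=CC[N+:9](=[CH2:3])[O-:4].NC(=O)[CH:1]=[CH2:8]>>C=CC[N:9]1[CH2:3][C@H:1](C(N)=O)[CH2:8][O:4]1`. In the nitrone `C=CC[N+:9](=[CH2:3])[O-:4]`, N9 carries a double bond to C3, a single bond to O4 and an allyl group; N9 bears a formal plus charge and O4 a formal minus charge. C3 is a bare methylene end, with two hydrogens and no substituent. In the acrylamide `[CH2:8]=[CH:1]C(N)=O`, C1 carries one hydrogen and the primary amide group, joined through its carbonyl carbon, and C8 is a bare methylene end.

Which atoms have to meet? The product `C=CC[N:9]1[CH2:3][C@H:1](C(N)=O)[CH2:8][O:4]1` answers that. Its ring holds five atoms, N9, C3, C1, C8 and O4, and it bears no formal charges. C3 is bonded to C1 and O4 is bonded to C8, so the two ends of the three-atom unit C3, N9, O4 are tied to the two ends of the alkene.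

Where do the groups end up? The amide group stands on C1, the ring carbon between C3 and C8, and C1 is a stereocentre in the product as drawn. C8 stands next to O4, and C3 stands next to N9. The allyl group remains on N9, and its double bond stands unchanged in the product.

What shape does the saddle point have? In the calculation the reacting atoms at the transition state form a ring of five atoms, and the shape is endo, with the amide carbonyl group s-cis to the C1-C8 double bond.

How high is this pass?

No structure was relaxed in a solvent: each number there rests on single points at the gas-phase geometries and is set against the gas phase; energies are electronic, at B3LYP-D3(BJ)/def2-SVP, the barrier counted from the complex of the two partners; 0.5 kcal/mol or less counts as about the same. For this step the calculation finds a barrier of 10.2 kcal/mol in the gas phase.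

In the conductor-like model acetonitrile raises the barrier by 1.7 kcal/mol and toluene raises it by 0.9 kcal/mol. In SMD acetonitrile raises the barrier by 1.2 kcal/mol and toluene raises it by 0.6 kcal/mol. Which of the two continuum models is used, the conductor-like one or SMD, moves the barrier by no more than 0.5 kcal/mol for either solvent.

By charge is meant the IAO charge. The labelled atoms are, as drawn, C3 and N9 of the carbon-nitrogen double bond, O4 on that nitrogen, and C1 and C8 of the alkene; at them C3-C1 forms, O4-C8 forms, C3-N9 drops to a single bond and C1-C8 drops to a single bond. The labelled atoms bear 0.31 e less charge, whatever its sign, at the transition state than at the reactant end of the path. Of every 100 steps computed alike whose labelled atoms bear over 0.10 e less charge, signs aside, at the transition state, acetonitrile in the conductor-like model lowers the barrier in 31, leaves it about the same in 36 and raises it in 33: this step is one of the 33 with the higher barrier; in SMD acetonitrile raises this step's barrier.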